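Which bonds have to be made and broken in `[CH:9]#[N+:6][O-:8].O=C/[CH:4]=[CH:7]/c1ccco1>>O=C[C@H:4]1[O:8][N:6]=[CH:9][C@@H:7]1c1ccco1`, how far does the barrier of this step shift, and what margin goes with a further step of its class? As drawn, from left to right, this step is a 1,3-dipolar cycloaddition of a nitrile oxide to an alkene. The bonds to be made are C9-C7 and O8-C4, and no bond breaks: C9-N6 drops to a double bond and C7-C4 drops to a single bond. In the nitrile oxide `[CH:9]#[N+:6][O-:8]`, C9 carries one hydrogen and a triple bond to N6, which bears a formal positive charge, while O8 bears the formal negative charge. The alkene `O=C/[CH:4]=[CH:7]/c1ccco1` has an aldehyde group on C4 and a furan ring on C7, joined through the ring carbon next to the ring oxygen. Each of these two carbons also holds one hydrogen, and the two groups are drawn trans across the double bond. The product `O=C[C@H:4]1[O:8][N:6]=[CH:9][C@@H:7]1c1ccco1` contains a five-membered ring of O8, N6, C9, C7 and C4. N6 and O8 bear no formal charge there, and C4 and C7 are drawn as stereocentres. Every structure stays as optimised in the gas phase; a solvent model changes the energy alone; barriers are heights above the separated molecules; the level is B3LYP-D3(BJ)/def2-SVP throughout, and the kind of energy is electronic. From the gas phase to a conductor-like polarizable continuum model of acetonitrile this step's barrier goes from 11.7 kcal/mol to 14.5 kcal/mol, and the shift is +2.8 kcal/mol. Taking the 1,540 counted steps of the class together, the median shift of the barrier is +1.6 kcal/mol; eight of ten lie between +0.8 kcal/mol and +3.0 kcal/mol; this step belongs to those counted and lies within that span. Where a further step of this class comes in, its barrier in the gas phase plus 1.6 kcal/mol stands for the one in the conductor-like model of acetonitrile; the margin that goes with the estimate is 1.4 kcal/mol, the farthest that the span runs from its median; what the margin covers is the shift's spread among the counted steps, not a model's error; the margin of this class is larger than half of its median shift (1.4 kcal/mol against 1.6 kcal/mol): in eight of ten counted steps the barrier shifts the same way, by +0.8 kcal/mol at one end and +3.0 kcal/mol at the other. This step's barrier by the rule is 11.7 kcal/mol plus 1.6 kcal/mol, which is 13.3 kcal/mol; computed in the conductor-like model of acetonitrile, the barrier is 14.5 kcal/mol, a distance of 1.2 kcal/mol, inside the margin; with nothing added the gap would be 2.8 kcal/mol.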